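I begin with the bonds in `C[CH2:9][OH:5].COC[C:4](c1ccccc1)=[O:6]>>C[CH:9]=[O:5].COC[C@H:4](c1ccccc1)[OH:6]`: H9-C4 and H5-O6 have to form, H9-C9 and O5-H5 have to break.

As drawn, from left to right, this step is an uncatalysed transfer of two hydrogens from an alcohol to a carbonyl group.

I take the left side first. In `C[CH2:9][OH:5]`, C9 carries O5 and H9, and O5 carries H5. C9 also carries a methyl group and one further hydrogen, and both stay as drawn. In `COC[C:4](c1ccccc1)=[O:6]`, C4 carries a phenyl ring and a methoxymethyl group, and O6 is double-bonded to C4. That gives C4 three neighbours on the left.

Now the right side. In `C[CH:9]=[O:5]`, C9-O5 rises to a double bond. In `COC[C@H:4](c1ccccc1)[OH:6]`, C4-O6 drops to a single bond, C4 carries the former H9 and O6 carries the former H5. C4 now has four neighbours and is drawn as a stereocentre. The phenyl ring stays as drawn.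

So C9 gives up H9 and C4 takes it. O5 gives up H5 and O6 takes it. I have two hydrogens to watch: H9 between C9 and C4, and H5 between O5 and O6.

I will follow them through lengths and bond orders, and the bond orders are of Wiberg's kind, in the IAO basis. Unless the sentence names something else, read every energy as electronic energy at B3LYP-D3(BJ)/def2-SVP in the gas phase and every barrier as measured from the complex of the two partners.

Where does the transition state lie? The transition state comes at 48% of the stretch of the path in which the bonds change.

How far have the bond changes come there? Judged by how far the bond changes have come at the transition state, 52% on average (under 40% early, over 60% late), the transition state is central; the per cent of the stretch says where it lies on the way, which is another measure.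

What about H5, between its old bond and its new one? H5-O6 and O5-H5 are about equally far along at the transition state.

And H9, between C9 and C4? At the transition state, H9-C9 and H9-C4 are about equally far along.

Do H5-O6 and H9-C4 change together or one after the other? Along the path H5-O6 and H9-C4 change together. The path runs in one stage.

How high is the top of the path? The calculation gives a barrier that comes to 33.5 kcal/mol in electronic energy above the complex of the two partners at B3LYP-D3(BJ)/def2-SVP in the gas phase. Beside it stands a barrier that comes to 37.0 kcal/mol in electronic energy above the complex of the two partners at ωB97M-V/def2-TZVP//B3LYP-D3(BJ)/def2-SVP in the gas phase.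

I look now at H9 between C9 and C4, and at H5 between O5 and O6. At 50% of the stretch of the path in which the bonds change, the electronic energy at B3LYP-D3(BJ)/def2-SVP in the gas phase is 33.2 kcal/mol above the complex of the two partners, with H9-C4 at 1.32 Å (bond order 0.49), H5-O6 at 1.13 Å (0.51), H9-C9 at 1.37 Å (0.42), O5-H5 at 1.26 Å (0.36).

I move on to H9-C9 and O5-H5, the two bonds that have to break. At 96% of that stretch the energy is 18.9 kcal/mol, with H9-C4 at 1.11 Å (bond order 0.84), H5-O6 at 0.98 Å (0.77), H9-C9 at 1.79 Å (0.07), O5-H5 at 1.67 Å (0.10).

The path goes on beyond the point at 96% of that stretch: the energy there is still 13.1 kcal/mol above the minimum at the product end of the path. Next comes a reaction energy that comes to 5.8 kcal/mol in electronic energy between the minima at the two ends of the path at B3LYP-D3(BJ)/def2-SVP in the gas phase.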